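I start with the ring of six reacting atoms at the saddle point, in this step: `CO/[CH:1]=[CH:5]\[CH:6]=[CH2:3].c1coc([CH:2]=[O:8])n1>>CO[C@@H:1]1[CH:5]=[CH:6][CH2:3][O:8][C@@H:2]1c1ncco1`. I walk it once: C1, C5, C6, C3, O8, C2, and back to C1.

As drawn, from left to right, this step is a hetero-Diels-Alder reaction of a diene with a heterodienophile.

C1 carries the methoxy group. C2 is the carbonyl carbon, and it carries the five-membered ring with oxygen and nitrogen. Two bonds form: C1-C2 and C3-O8. C5-C6 rises to a double bond. C1-C5 drops to a single bond, and C6-C3 drops to a single bond. C2-O8 drops to a single bond. The product is `CO[C@@H]1C=CCO[C@@H]1c1ncco1`, a six-membered ring as drawn, with one oxygen in it.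

Now the structures are settled, and I turn to energies. The saddle point and the minima on both sides were optimised at B3LYP-D3(BJ)/def2-SVP. Every other level here is a single point on those structures. Two questions stay open. How high is the barrier at each level? How far does each level stand from the geometry's own?

The level is B3LYP-D3(BJ)/def2-SVP in the gas phase, the energies are given in electronic energy and a barrier is counted from the separated molecules, unless something else is named. The transition state computed for this step is the exo one; the endo one lies lower in energy.

I begin at the geometry's own level. The calculation puts the step at a 23.9 kcal/mol barrier at B3LYP-D3(BJ)/def2-SVP in the gas phase, in electronic energy, above the separated molecules. For the whole step I note a -18.2 kcal/mol reaction energy at B3LYP-D3(BJ)/def2-SVP in the gas phase, in electronic energy, between the separate, relaxed molecules of the two sides.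

I take the neighbours by name. Next comes B3LYP/def2-SVP. Here the step carries a 34.0 kcal/mol barrier at B3LYP/def2-SVP//B3LYP-D3(BJ)/def2-SVP in the gas phase, in electronic energy, above the separated molecules. I write beside it a -10.3 kcal/mol reaction energy at B3LYP/def2-SVP//B3LYP-D3(BJ)/def2-SVP in the gas phase, in electronic energy, between the separate, relaxed molecules of the two sides. Set against B3LYP-D3(BJ)/def2-SVP, B3LYP/def2-SVP//B3LYP-D3(BJ)/def2-SVP raises the barrier, counted from the separated molecules, by 10.1 kcal/mol; both barriers are in electronic energy in the gas phase.

Then I change the basis set, to B3LYP-D3(BJ)/6-31G(d). This step now carries a 23.0 kcal/mol barrier at B3LYP-D3(BJ)/6-31G(d)//B3LYP-D3(BJ)/def2-SVP in the gas phase, in electronic energy, above the separated molecules. I note a -19.0 kcal/mol reaction energy at B3LYP-D3(BJ)/6-31G(d)//B3LYP-D3(BJ)/def2-SVP in the gas phase, in electronic energy, between the separate, relaxed molecules of the two sides. Set against B3LYP-D3(BJ)/def2-SVP, B3LYP-D3(BJ)/6-31G(d)//B3LYP-D3(BJ)/def2-SVP moves the barrier, counted from the separated molecules, by 0.9 kcal/mol: the two values count as about the same; both barriers are in electronic energy in the gas phase.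

Next name on my list: PBE0-D3(BJ)/def2-TZVP. The step has a 25.1 kcal/mol barrier at PBE0-D3(BJ)/def2-TZVP//B3LYP-D3(BJ)/def2-SVP in the gas phase, in electronic energy, above the separated molecules. I write down a -22.3 kcal/mol reaction energy at PBE0-D3(BJ)/def2-TZVP//B3LYP-D3(BJ)/def2-SVP in the gas phase, in electronic energy, between the separate, relaxed molecules of the two sides. Set against B3LYP-D3(BJ)/def2-SVP, PBE0-D3(BJ)/def2-TZVP//B3LYP-D3(BJ)/def2-SVP raises the barrier, counted from the separated molecules, by 1.2 kcal/mol; both barriers are in electronic energy in the gas phase.

One name remains, with two basis sets. I take ωB97X-D/6-311+G(d,p) now. Here I have a 29.6 kcal/mol barrier at ωB97X-D/6-311+G(d,p)//B3LYP-D3(BJ)/def2-SVP in the gas phase, in electronic energy, above the separated molecules. Beside it stands a -20.9 kcal/mol reaction energy at ωB97X-D/6-311+G(d,p)//B3LYP-D3(BJ)/def2-SVP in the gas phase, in electronic energy, between the separate, relaxed molecules of the two sides. Set against B3LYP-D3(BJ)/def2-SVP, ωB97X-D/6-311+G(d,p)//B3LYP-D3(BJ)/def2-SVP raises the barrier, counted from the separated molecules, by 5.7 kcal/mol; both barriers are in electronic energy in the gas phase.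

The end of my list is ωB97X-D/def2-TZVP. The step carries a 31.5 kcal/mol barrier at ωB97X-D/def2-TZVP//B3LYP-D3(BJ)/def2-SVP in the gas phase, in electronic energy, above the separated molecules. I note a -19.6 kcal/mol reaction energy at ωB97X-D/def2-TZVP//B3LYP-D3(BJ)/def2-SVP in the gas phase, in electronic energy, between the separate, relaxed molecules of the two sides. Set against B3LYP-D3(BJ)/def2-SVP, ωB97X-D/def2-TZVP//B3LYP-D3(BJ)/def2-SVP raises the barrier, counted from the separated molecules, by 7.6 kcal/mol; both barriers are in electronic energy in the gas phase.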